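Which bonds have to be made and which broken, label by label, in this reaction? Read it with me: `C1CC1[C:6]([CH:9]=[CH2:3])=[O:8].C1C[CH:7]=[CH:2]1>>C1CC1[C:6]1=[CH:9][CH2:3][C@H:2]2CC[C@H:7]2[O:8]1`. The step drawn here, read from left to right, is a hetero-Diels-Alder reaction of a heterodiene with an alkene.

You need two new bonds: C3-C2 forms and O8-C7 forms. And what breaks? No bond breaks outright; four bonds change their order instead. To see those four, look at each molecule in turn. The left-hand molecule is cyclopropyl vinyl ketone. Its carbonyl carbon C6 carries a cyclopropyl ring, a double bond to O8 and a single bond to C9, and C9 is double-bonded to the methylene end C3. The heterodiene is therefore the chain of four atoms O8, C6, C9 and C3, with O8 and C3 as its ends. The partner is cyclobutene, a four-membered carbon ring whose double bond joins C7 and C2. Each of those two atoms bears one hydrogen, and the other two ring atoms are methylene groups.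

What else sits at the reacting atoms? C9 bears one hydrogen, C3 bears two, and O8 bears nothing beyond C6. The cyclopropyl ring on C6 is the one substituent of the heterodiene.

Now the four order changes. C6-O8 drops to a single bond, C3-C9 drops to a single bond, and C2-C7 drops to a single bond, while C9-C6 rises to a double bond.

What is new in the product? A six-membered ring holding O8 appears, and it shares C2-C7 with the four-membered ring.

At the saddle point the reacting atoms form a ring of six atoms, and the transition state is endo.

Barriers from the separated molecules, in electronic energy, in the gas phase, on geometries optimised at B3LYP-D3(BJ)/def2-SVP. The barrier of this step: 13.7 kcal/mol at B3LYP-D3(BJ)/def2-SVP; 17.5 kcal/mol at B3LYP-D3(BJ)/def2-TZVP; the move, +3.8 kcal/mol. Of its class 153 steps are computed alike: for them that move has a median of +3.8 kcal/mol, and eight of ten lie between +3.0 kcal/mol and +4.5 kcal/mol: this step lies inside that span. What to allow for on a next step of this class computed alike: 0.8 kcal/mol around the barrier at B3LYP-D3(BJ)/def2-SVP with the class's median added, as in eight of ten or more of these steps. For this step too the sum came within the allowance: 17.5 kcal/mol, 0.0 kcal/mol from its barrier at B3LYP-D3(BJ)/def2-TZVP; taken as it is, the barrier at B3LYP-D3(BJ)/def2-SVP misses that at B3LYP-D3(BJ)/def2-TZVP by 3.8 kcal/mol; this step is one of the 153 steps counted.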